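`FC(F)(F)[C:9]#[N+:1][O-:7].C[C@H](Br)[CH:5]=[O:6]`

The ring of reacting atoms at the saddle point has five members, C9, N1, O7, C5 and O6, and the reaction that brings them into it is drawn as `FC(F)(F)[C:9]#[N+:1][O-:7].C[C@H](Br)[CH:5]=[O:6]>>C[C@H](Br)[C@H:5]1[O:7][N:1]=[C:9](C(F)(F)F)[O:6]1`. As drawn, from left to right, this step is a 1,3-dipolar cycloaddition of a nitrile oxide to a carbonyl group.

The nitrile oxide is `[O-:7][N+:1]#[C:9]C(F)(F)F`. Its carbon C9 bears a trifluoromethyl group and is joined by a triple bond to N1, which carries a formal positive charge. The terminal oxygen O7, bonded to N1, carries a formal negative charge. The atoms C9, N1 and O7 make up a chain, and its two ends, C9 and O7, are the atoms that take up new partners. The carbonyl partner is `C[C@H](Br)[CH:5]=[O:6]`, an aldehyde. Its carbonyl carbon C5 bears one hydrogen and is double-bonded to O6. The remaining substituent on C5 is a carbon that carries a bromine atom, a methyl group and a hydrogen, with its configuration specified in the drawing. That carbon is outside the set of reacting atoms, and it keeps its bromine in the product as drawn.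

Two bonds form: C9-O6 joins the carbon end of the nitrile oxide to the carbonyl oxygen, and O7-C5 joins its oxygen end to the carbonyl carbon. C9-N1 drops to a double bond, and O6-C5 drops to a single bond. The product `C[C@H](Br)[C@H:5]1[O:7][N:1]=[C:9](C(F)(F)F)[O:6]1` contains one new ring, and the formal charges of the nitrile oxide are gone from it. C5 now bears two oxygens, O6 and O7, and is drawn with a specified configuration, while C9 bears O6 beside its trifluoromethyl group.

In this class two molecules meet at the saddle point; level, geometries and harmonic frequencies: B3LYP-D3(BJ)/def2-SVP, gas phase; both barriers count from the separated molecules. Vibrations keep half a quantum each even at absolute zero: the zero-point energy; its change on the way to the saddle point goes into the barrier. In electronic energy 10.4 kcal/mol, with zero-point energy 11.2 kcal/mol: this reaction's correction comes to +0.8 kcal/mol. Four in five of 47 counted reactions of the class show a correction from +0.7 kcal/mol to +1.7 kcal/mol, median +1.0 kcal/mol. Among these reactions a correction of +1.0 kcal/mol brought the electronic barrier to the one with zero-point energy, within a margin of 0.7 kcal/mol, in at least four cases in five. This reaction's own sum, 11.4 kcal/mol, misses the computed 11.2 kcal/mol by 0.2 kcal/mol: inside the margin.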